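`FC(F)(F)c1ccc([C:7](=[S:1])[O:2][c:5]2ccccc2)cc1`

A: The one position that varies is the group on C7, and five groups are tried there: 4-(trifluoromethyl)phenyl, phenyl, 4-nitrophenyl, trifluoromethyl and 4-acetylphenyl.

B: What do the five members share?

A: One rearrangement, which for the 4-(trifluoromethyl)phenyl member runs `FC(F)(F)c1ccc([C:7](=[S:1])[O:2][c:5]2ccccc2)cc1>>FC(F)(F)c1ccc([C:7]([S:1][c:5]2ccccc2)=[O:2])cc1`. A benzene ring, bonded through C5, sits on O2 in the reactant and on S1 in the product.

B: Name the bonds that change.

A: C5-S1 forms and C5-O2 breaks. O2-C7 rises to a double bond, and C7-S1 drops to a single bond. The ring that travels is the same unsubstituted benzene ring in all five members, and C5 is the atom that changes partner.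

B: Where does the variation sit relative to those atoms?

A: The varied group is attached directly to C7, the atom that holds both O2 and S1. It stays on C7 from reactant to product.

B: How do the members sort as drawn?

A: Into two kinds. In one member, `FC(F)(F)[C:7](=[S:1])[O:2][c:5]1ccccc1`, C7 carries a saturated carbon with three fluorines. In the other four, C7 carries a benzene ring. The plain case of that kind is `[S:1]=[C:7]([O:2][c:5]1ccccc1)c1ccccc1`. The remaining three have one substituent at the ring position para to C7, as in `O=[N+]([O-])c1ccc([C:7](=[S:1])[O:2][c:5]2ccccc2)cc1`. The trifluoromethyl group therefore appears twice in the series: directly on C7 in one member, and on the ring in another.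

B: Then two questions are open. How high is the barrier for each member, and what else changes from member to member along with it?

A: Energies come next. The setting, unless another is named: electronic energy, ωB97M-V/def2-TZVP//B3LYP-D3(BJ)/def2-SVP, the gas phase, with a barrier measured from the minimum at the reactant end of the path. The calculation places the five members in rising order of the barrier in electronic energy above the minimum at the reactant end of the path at ωB97M-V/def2-TZVP//B3LYP-D3(BJ)/def2-SVP in the gas phase: the phenyl member, 43.2 kcal/mol, and the 4-acetylphenyl member, 43.7 kcal/mol, and the 4-(trifluoromethyl)phenyl member, 43.8 kcal/mol, and the 4-nitrophenyl member, 44.1 kcal/mol, about the same; the trifluoromethyl member, 46.3 kcal/mol.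

B: How wide is that spread?

A: The five barriers show a range of 3.1 kcal/mol between the lowest and the highest value of the barrier in electronic energy above the minimum at the reactant end of the path at ωB97M-V/def2-TZVP//B3LYP-D3(BJ)/def2-SVP in the gas phase in the series. Beside it stands a range of 2.2 kcal/mol between the lowest and the highest value of the barrier in electronic energy above the minimum at the reactant end of the path at B3LYP-D3(BJ)/def2-SVP in the gas phase in the series.

B: Take one other quantity at a time. What about the reaction energy?

A: Here the members stand in rising order of the reaction energy in electronic energy between the minima at the two ends of the path at ωB97M-V/def2-TZVP//B3LYP-D3(BJ)/def2-SVP in the gas phase: the trifluoromethyl member, -11.4 kcal/mol, and the phenyl member, -11.1 kcal/mol, and the 4-(trifluoromethyl)phenyl member, -10.9 kcal/mol, and the 4-acetylphenyl member, -10.8 kcal/mol, and the 4-nitrophenyl member, -10.8 kcal/mol, about the same.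

B: Now a distance at the transition state. Take C5-S1, the new bond.

A: The optimised structures put the members in rising order of the length of C5-S1 at the transition state: the 4-acetylphenyl member, 2.29 Å, and the phenyl member, 2.29 Å, and the 4-(trifluoromethyl)phenyl member, 2.30 Å, and the 4-nitrophenyl member, 2.31 Å, about the same; the trifluoromethyl member, 2.36 Å.

B: And the bond that breaks, for one member of each kind?

A: The optimised structures have C5-O2 at 1.87 Å at the transition state of the phenyl member and C5-O2 at 1.92 Å at the transition state of the trifluoromethyl member. For the next step, bond orders are Wiberg bond orders in the IAO basis, at B3LYP-D3(BJ)/def2-SVP.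

B: Where on the path does the transition state stand, and how far has each bond come there?

A: In the calculation, the transition state is central in all five members. For the two bonds, C5-O2 and C5-S1 are about equally far along at the transition state of the phenyl member. Likewise, C5-O2 and C5-S1 are about equally far along at the transition state of the 4-(trifluoromethyl)phenyl member. The third case reads the same: at the transition state of the 4-acetylphenyl member, C5-O2 and C5-S1 are about equally far along.

B: That leaves two members. What about the 4-nitrophenyl member?

A: C5-S1 has covered 51% of the way to its product bond order at the transition state of the 4-nitrophenyl member, and C5-O2 has covered 56% of the way to its product bond order.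

B: And the member with the saturated carbon on C7?

A: C5-S1 has covered 49% of the way to its product bond order at the transition state of the trifluoromethyl member, and C5-O2 has covered 58% of the way to its product bond order.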